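Start with the bonds, everybody. In `CC(=O)c1ccc([C:9]#[N+:6][N-:2][C:4](C(F)(F)F)=[CH2:7])cc1>>CC(=O)c1ccc([C:9]2=[N:6][N:2]=[C:4](C(F)(F)F)[CH2:7]2)cc1` one bond has to be made, C9-C7, and no pair of bonded atoms comes apart. The step drawn here, read from left to right, is a 1,5-electrocyclisation of an N-vinyl nitrile imine. One note on terms for what comes: the bond orders are of Wiberg's kind, in the IAO basis.

Now read the reactant with me. You walk along a chain of five atoms: C9, N6, N2, C4, C7. C9 carries the benzene ring with its acetyl group and stands in a triple bond to N6. N6 is bonded to N2, and N2 is bonded to C4. C4 carries the trifluoromethyl group and stands in a double bond to the methylene end, C7. C9 and C7 are the two ends of this chain, so the new bond closes a ring. The product holds a five-membered ring. In that ring the two nitrogens, N2 and N6, sit side by side, with C4 and C9 on either side of them and C7 between C4 and C9. Compare the two drawings bond by bond and you find further changes. C4-C7 drops to a single bond. N2-C4 rises to a double bond. C9-N6 goes from a triple bond to a double bond. The acetyl group, the benzene ring and the trifluoromethyl group stand alike on both sides of the arrow.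

We go along the path now, and you take each question as the path reaches it. The level is B3LYP-D3(BJ)/def2-SVP in the gas phase, the energies are given in electronic energy and a barrier is counted from the minimum at the reactant end of the path, unless something else is named. Take C9-C7 as the bond to watch. The point at 24% of the stretch of the path in which the bonds change has an electronic energy at B3LYP-D3(BJ)/def2-SVP in the gas phase of 19.2 kcal/mol above the minimum at the reactant end of the path, with 2.47 Å for C9-C7 (bond order 0.25).

Where does the transition state lie? 33% of the stretch of the path in which the bonds change lies before the transition state. How far has the forming bond come there? At the transition state the forming bond stands at 29% of its change in bond order; under 40% counts as early and over 60% as late, so it is early; the per cent of the stretch measures something else, the place on the way. How high is the barrier? The calculation gives a barrier of 20.0 kcal/mol at B3LYP-D3(BJ)/def2-SVP in the gas phase, in electronic energy, above the minimum at the reactant end of the path. Beside it stands a barrier of 16.0 kcal/mol at ωB97M-V/def2-TZVP//B3LYP-D3(BJ)/def2-SVP in the gas phase, in electronic energy, above the minimum at the reactant end of the path.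

At what place on the stretch is the change in C9-C7 at its midpoint? C9-C7 has made half of its change by 49% of the stretch of the path in which the bonds change. The path has a single stage.

Return now to C9-C7: the point at 97% of the stretch of the path in which the bonds change has an electronic energy at B3LYP-D3(BJ)/def2-SVP in the gas phase of 17.7 kcal/mol below the minimum at the reactant end of the path, with 1.67 Å for C9-C7 (bond order 0.95). At 97% of that stretch the path is not yet at its end: the energy there lies 18.2 kcal/mol above the minimum at the product end of the path. The calculation finds a reaction energy of -35.9 kcal/mol at B3LYP-D3(BJ)/def2-SVP in the gas phase, in electronic energy, between the minima at the two ends of the path. On the same geometries the more reliable ωB97M-V/def2-TZVP gives this step a reaction energy of -47.5 kcal/mol.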